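`C1CCC(CC[S@@H+:2][SiH2-:8])C1>>C1CCC(CC[S:2][SiH3:8])C1`

`Fc1cccc(CC[S@@H+:2][SiH2-:8])c1>>Fc1cccc(CC[S:2][SiH3:8])c1`

As drawn, from left to right, either reaction is a shift of a hydrogen from sulfur to silicon in the Lewis adduct of a silylene with a single thiol molecule, the second half of the insertion into the S-H bond, computed in the gas phase.

Same reacting core in both reactions. Sulfur S2 has a formal positive charge and three bonds: to H2, to Si8, and to the end carbon of a two-carbon chain. Silicon Si8 has a formal negative charge and carries two hydrogens of its own besides its bond to S2. The bond changes are identical in the two members: Si8-H2 forms and S2-H2 breaks. S2 and Si8 stay bonded to each other throughout the drawing.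

The one thing that differs is the group on the other end of the chain. In the cyclopentyl member, that group is a saturated ring of five carbons. In the 3-fluorophenyl member, it is a benzene ring carrying a fluorine, with one ring carbon between the fluorine-bearing carbon and the carbon that holds the chain. Either group sits further off: it stands on none of the reacting atoms and next to none of them, with two chain carbons between it and S2.

Both products are neutral. In each, S2 holds the chain and Si8, and Si8 holds three hydrogens, the former H2 among them.

One set of geometries, from B3LYP-D3(BJ)/def2-SVP, serves both levels; every barrier below is an electronic energy in the gas phase; which barrier is the lower is said only for gaps over 1.0 kcal/mol; either member's barrier starts from the reactant at its lowest located minimum.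

The cyclopentyl member's barrier stands at 15.4 kcal/mol and the 3-fluorophenyl member's at 17.1 kcal/mol at B3LYP/def2-SVP, a gap of 1.7 kcal/mol with the cyclopentyl member as the lower.

At B3LYP-D3(BJ)/def2-SVP, the cyclopentyl member has a barrier of 15.4 kcal/mol and the 3-fluorophenyl member one of 15.7 kcal/mol; with 0.3 kcal/mol between the two, the barriers are too close to call.

The cyclopentyl member's barrier moves by 0.0 kcal/mol from B3LYP/def2-SVP to B3LYP-D3(BJ)/def2-SVP, the 3-fluorophenyl member's by -1.4 kcal/mol; the gap, the 3-fluorophenyl member's barrier less the cyclopentyl member's, goes from +1.7 kcal/mol to +0.3 kcal/mol: a move of 1.4 kcal/mol.

Taking the counted pairs of the class together, 157 pairs of 136 reactions, a barrier's move has a median size of 0.8 kcal/mol, a gap's move one of 0.8 kcal/mol, and eight of ten gaps move by no more than 2.2 kcal/mol; where the gap is called at B3LYP/def2-SVP, in 72 pairs, the order holds at B3LYP-D3(BJ)/def2-SVP in 31, turns in 7 and is too close to call in 34; this pair is among those counted.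

Should a further pair of this class come up, the gap at B3LYP/def2-SVP stands for the gap at B3LYP-D3(BJ)/def2-SVP, give or take 2.2 kcal/mol in eight cases of ten; the barriers themselves move no further in this class: 0.8 kcal/mol in the median against 0.8 kcal/mol; what is counted is what the change of level does to a pair's gap, not the error of either level.

This pair's gap moves by 1.4 kcal/mol, within the allowance of 2.2 kcal/mol; the cyclopentyl member has the lower barrier at B3LYP/def2-SVP; at B3LYP-D3(BJ)/def2-SVP the two are too close to call.

How often such an estimate holds was counted on some computed cases of the class; for further cases it may hold less often.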